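Question: for the fragmentation `C[C@@H:9]([O:1]N)[CH2:2][CH:3]=O>>C[CH:9]=[CH2:2].N[O:1][CH:3]=O`, how far does the computed barrier depend on the level at which the energy is evaluated?

Answer. The bonds come before any energy. C3-O1 forms. C2-C3 breaks, and C9-O1 breaks as well. C9-C2, drawn single in the reactant, rises to a double bond in the alkene. In the reactant `C[C@@H:9]([O:1]N)[CH2:2][CH:3]=O` the oxygen O1 is attached to C9 and carries the amino group; C9 also carries a methyl group and the methylene carbon C2, which is attached to the aldehyde carbon C3. The aldehyde carbon thus passes from C2 to O1, and the chain separates into two molecules: the alkene `[CH2:2]=[CH:9]C`, built from C9 and C2, and `N[O:1][CH:3]=O`, in which O1 is bonded to C3. At the saddle point the reacting atoms O1, C3, C2 and C9 form a ring of four atoms.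

All stationary points, meaning the saddle point and the minima on both sides of it, were optimised at B3LYP-D3(BJ)/def2-SVP in the gas phase. The two remaining levels enter as single points on those structures. Two bonds are given up and one new bond is made within a four-membered arrangement. How high is the barrier for that? What does the dispersion term contribute to it? What does the change to M06-2X/def2-TZVP do to it?

One convention is needed before any energy appears: what follows is electronic energy at B3LYP-D3(BJ)/def2-SVP in the gas phase wherever nothing else is named, with each barrier counted from the minimum at the reactant end of the path.

The shifts are taken ahead of the absolute values, beginning with the dispersion term. For this saddle point, at B3LYP-D3(BJ)/def2-SVP, in electronic energy, the D3(BJ) dispersion term moves the barrier, counted from the minimum at the reactant end of the path, by 0.3 kcal/mol, which counts as about the same. Next comes the other level, and here set against B3LYP-D3(BJ)/def2-SVP, M06-2X/def2-TZVP//B3LYP-D3(BJ)/def2-SVP raises the barrier, counted from the minimum at the reactant end of the path, by 5.2 kcal/mol, both in electronic energy in the gas phase.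

The reaction energies belong to a separate question, namely where the two fragments lie relative to the reactant minimum. The optimisation level yields a 2.0 kcal/mol reaction energy in electronic energy between the minima at the two ends of the path at B3LYP-D3(BJ)/def2-SVP in the gas phase. Leaving out the dispersion term, the value is a 0.5 kcal/mol reaction energy in electronic energy between the minima at the two ends of the path at B3LYP/def2-SVP//B3LYP-D3(BJ)/def2-SVP in the gas phase. The third evaluation returns a 1.8 kcal/mol reaction energy in electronic energy between the minima at the two ends of the path at M06-2X/def2-TZVP//B3LYP-D3(BJ)/def2-SVP in the gas phase.

What remains is the set of barriers themselves, in the same order of levels. For this four-membered saddle point, the barrier in electronic energy above the minimum at the reactant end of the path in the gas phase, always with the saddle point and the minima on both sides as optimised at B3LYP-D3(BJ)/def2-SVP, comes to 50.2 kcal/mol at B3LYP-D3(BJ)/def2-SVP, 50.5 kcal/mol at B3LYP/def2-SVP and 55.4 kcal/mol at M06-2X/def2-TZVP.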